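Notes to self on the azide plus nitroalkene fork. Start with what is drawn. The azide `C[N:1]=[N+:4]=[N-:2]` has a methyl group on N1, the central N4 carries the formal positive charge, and the terminal N2 carries the formal negative charge and no substituent. The alkene `C[C:9]([N+](=O)[O-])=[CH2:3]` has both a methyl group and a nitro group on C9, while C3 is a plain methylene end. The two ends of each partner are different, so there are two ways to join them into a five-membered ring.

Path one, substituted carbon at substituted nitrogen: N1-C9 forms and N2-C3 forms, giving `C[N:1]1[N:4]=[N:2][CH2:3][C@:9]1(C)[N+](=O)[O-]`. Path two, substituted carbon at terminal nitrogen: N1-C3 forms and N2-C9 forms, giving `C[N:1]1[N:4]=[N:2][C@:9](C)([N+](=O)[O-])[CH2:3]1`. In both products C9 ends up with four non-hydrogen neighbours, and C3-C9 and N1-N4 each drop to a single bond. In both paths the reacting atoms form a ring of five atoms at the transition state.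

What would one expect from the structures alone? The forecaster mistook N2 for the nucleophilic end of the azide, which is really the substituted nitrogen N1, and reasoned that C3 should be the electrophilic end of the alkene. It reasoned that the nitro group would let C9 carry developing negative charge. From its mistaken premise about the azide, the forecaster thought that pairing N2 with C3 would give the better frontier overlap and the polar sense of addition. The forecaster argued that bringing the two substituted ends N1 and C9 together would take back part of that supposed advantage. The forecaster expected that the substituted carbon at substituted nitrogen path would have the lower barrier.

Convention for the energies: what follows is electronic energy at ωB97M-V/def2-TZVP on geometries from B3LYP-D3(BJ)/def2-SVP in the gas phase wherever nothing else is named, with each barrier counted from the separated molecules. On the barriers, the blind forecast that the substituted carbon at substituted nitrogen path would have the lower barrier does not hold: the barrier in electronic energy above the separated molecules at ωB97M-V/def2-TZVP//B3LYP-D3(BJ)/def2-SVP in the gas phase on the substituted carbon at terminal nitrogen path, 15.2 kcal/mol, and that on the substituted carbon at substituted nitrogen path, 16.2 kcal/mol, are about the same.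

Now each saddle point in turn, geometry before anything else. The optimised structure for path one has lengths of 2.16 Å for N1-C9 and 2.03 Å for N2-C3 at the transition state of the substituted carbon at substituted nitrogen path. For how far those bonds have come I need a definition: bond orders are Wiberg bond orders in the IAO basis, at B3LYP-D3(BJ)/def2-SVP. On that measure N2-C3 has made 42% of its change in bond order at the transition state of the substituted carbon at substituted nitrogen path, and N1-C9 has made 30% of its change in bond order.

Turning to path two, the saddle point shows lengths of 2.03 Å for N1-C3 and 2.27 Å for N2-C9 at the transition state of the substituted carbon at terminal nitrogen path. In bond-order terms N1-C3 has made 41% of its change in bond order, and N2-C9 has made 28% of its change in bond order. Worth noting for later: in each path the methylene carbon C3 is one end of a forming bond, to N2 in path one and to N1 in path two. As for position along the path, the transition state is early in both paths.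

What about the product side? In the calculation, the reaction energy in electronic energy between the separate, relaxed molecules of the two sides at ωB97M-V/def2-TZVP//B3LYP-D3(BJ)/def2-SVP in the gas phase on the substituted carbon at substituted nitrogen path, -32.9 kcal/mol, is lower than that on the substituted carbon at terminal nitrogen path, -30.8 kcal/mol.

A check at the level of the geometries themselves: the barrier in electronic energy above the separated molecules at B3LYP-D3(BJ)/def2-SVP in the gas phase on the substituted carbon at terminal nitrogen path, 10.1 kcal/mol, and that on the substituted carbon at substituted nitrogen path, 10.3 kcal/mol, are about the same.

Back to the main barriers for the gap: the barrier in electronic energy above the separated molecules at ωB97M-V/def2-TZVP//B3LYP-D3(BJ)/def2-SVP in the gas phase of the substituted carbon at substituted nitrogen path and that of the substituted carbon at terminal nitrogen path lie 1.0 kcal/mol apart, which counts as about the same. Final line for these notes: the substituted carbon at terminal nitrogen path and the substituted carbon at substituted nitrogen path lie too close to name a winner.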